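`N#Cc1ccc([C:2]#[N+:6][CH2-:1])cc1.c1coc([C:3]#[N:7])n1`

Notes to self on one ring closure. One position varies: the group on C3, tried as oxazol-2-yl, trifluoromethyl, 3,5-difluorophenyl and propyl. The first partner, `[CH2-:1][N+:6]#[C:2]c1ccc(C#N)cc1`, is the same in all four members. Its chain runs from a methylene end, C1, with a formal negative charge, through a positively charged N6 to C2, and C2 carries a benzene ring with a cyano group para to it. That para cyano group is drawn unchanged on both sides. The second partners are `[N:7]#[C:3]c1ncco1`, `[N:7]#[C:3]C(F)(F)F`, `[N:7]#[C:3]c1cc(F)cc(F)c1` and `CCC[C:3]#[N:7]`, and each has C3 triple-bonded to N7.

The oxazol-2-yl member can stand as the drawing for all four: `N#Cc1ccc([C:2]#[N+:6][CH2-:1])cc1.c1coc([C:3]#[N:7])n1>>N#Cc1ccc([C:2]2=[N:6][CH2:1][N:7]=[C:3]2c2ncco2)cc1`. Two bonds form in every member, C2-C3 and C1-N7. C3-N7 is drawn triple in the second partner and double in the product, and C2-N6 is drawn triple in the first partner and double in the product. The product holds a five-membered ring with two nitrogens and one methylene carbon.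

The difference sits directly on C3, the carbon that takes up the new bond to C2. In all four members, a carbon of the group is the atom bonded to C3. Two groups attach through a ring carbon: in oxazol-2-yl that carbon stands between the ring oxygen and the ring nitrogen, and in 3,5-difluorophenyl the two fluorines stand meta to C3. The other two attach through an open-chain carbon: in trifluoromethyl it carries three fluorines, and in propyl it heads a three-carbon chain.

So what is open: how high is the barrier for each group, and what else changes from member to member along with it? What follows is electronic energy at ωB97M-V/def2-TZVP on geometries from B3LYP-D3(BJ)/def2-SVP in the gas phase, with each barrier counted from the separated molecules, wherever nothing else is named. Across the four members, in rising order of the barrier in electronic energy above the separated molecules at ωB97M-V/def2-TZVP//B3LYP-D3(BJ)/def2-SVP in the gas phase: the trifluoromethyl member, -1.4 kcal/mol; the oxazol-2-yl member, 3.8 kcal/mol; the 3,5-difluorophenyl member, 5.8 kcal/mol; the propyl member, 8.6 kcal/mol. The four barriers cover a range of 10.0 kcal/mol between the lowest and the highest value of the barrier in electronic energy above the separated molecules at ωB97M-V/def2-TZVP//B3LYP-D3(BJ)/def2-SVP in the gas phase in the series.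

Now the reaction energies: in rising order of the reaction energy in electronic energy between the separate, relaxed molecules of the two sides at ωB97M-V/def2-TZVP//B3LYP-D3(BJ)/def2-SVP in the gas phase: the trifluoromethyl member, -73.2 kcal/mol; the oxazol-2-yl member, -68.6 kcal/mol; the 3,5-difluorophenyl member, -65.8 kcal/mol; the propyl member, -62.6 kcal/mol.

Does the reaction energy go along with the barrier here?

Among the four members, the reaction energy between the separate, relaxed molecules of the two sides rises with the barrier in electronic energy above the separated molecules at ωB97M-V/def2-TZVP//B3LYP-D3(BJ)/def2-SVP in the gas phase.

On to the transition states. For this part, charges are IAO charges and bond orders are Wiberg bond orders in the IAO basis, at B3LYP-D3(BJ)/def2-SVP. Where do the four stand on the path? The transition state is early in all four members.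

Take C2-C3 and ask how wide the gap still is. The optimised structures have a C2-C3 distance of 2.22 Å at the transition state of the oxazol-2-yl member and a C2-C3 distance of 2.25 Å at the transition state of the trifluoromethyl member. The remaining two members have a C2-C3 distance of 2.25 Å at the transition state of the 3,5-difluorophenyl member and a C2-C3 distance of 2.27 Å at the transition state of the propyl member. How do the two new bonds compare in progress? At the transition state of the 3,5-difluorophenyl member, C2-C3 and C1-N7 are about equally far along, and C2-C3 and C1-N7 are about equally far along at the transition state of the propyl member. Then the other new bond, C1-N7: in rising order of the length of C1-N7 at the transition state: the propyl member, 2.33 Å, and the 3,5-difluorophenyl member, 2.35 Å, about the same; the oxazol-2-yl member, 2.41 Å; the trifluoromethyl member, 2.53 Å.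

Does the C1-N7 distance go along with the barrier?

Among the four members, in every pair that differs in both, the lower barrier in electronic energy above the separated molecules at ωB97M-V/def2-TZVP//B3LYP-D3(BJ)/def2-SVP in the gas phase goes with the longer C1-N7 distance at the transition state; in one further pair the barrier differs though that distance does not.

Now the charges, beginning with N7, the atom that takes up the bond to C1. The calculation assigns a charge of -0.26 e on N7 at the transition state of the trifluoromethyl member and a charge of -0.27 e on N7 at the transition state of the oxazol-2-yl member. The remaining pair carries a charge of -0.29 e on N7 at the transition state of the 3,5-difluorophenyl member and a charge of -0.32 e on N7 at the transition state of the propyl member.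

Does the charge on N7 go along with the barrier?

Among the four members, in every pair that differs in both, the lower barrier in electronic energy above the separated molecules at ωB97M-V/def2-TZVP//B3LYP-D3(BJ)/def2-SVP in the gas phase goes with the less negative charge on N7 at the transition state; in two further pairs the barrier differs though that charge does not.

One more atom, then: C3, the carbon that bears the varied group. In rising order of the charge on C3 at the transition state: the trifluoromethyl member, 0.03 e; the oxazol-2-yl member, 0.08 e, and the 3,5-difluorophenyl member, 0.09 e, and the propyl member, 0.10 e, about the same.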